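How far along its path does the saddle point of this step lie, and does that go with the other steps of its kind?

Let us begin at the reactant end of the path, where no bond has started to change yet, with the reaction as drawn: `Fc1cc(F)cc([C:3]#[N+:6][S-:9])c1.CC(C)(C)[C:8]#[CH:4]>>CC(C)(C)[c:8]1[c:3](-c2cc(F)cc(F)c2)[n:6][s:9][cH:4]1`. The step drawn here, read from left to right, is a 1,3-dipolar cycloaddition of a nitrile sulfide to an alkyne.

Take the nitrile sulfide on its own, `Fc1cc(F)cc([C:3]#[N+:6][S-:9])c1`. Its three reacting atoms run in a chain: C3, N6, S9. C3 is joined to N6 by a triple bond, N6 carries the positive formal charge and S9 carries the negative one. C3 also bears a phenyl ring, and that ring has two fluorine atoms, each meta to the ring carbon attached to C3.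

Now the alkyne, `[CH:4]#[C:8]C(C)(C)C`. C8 and C4 are joined by a triple bond. C4 is the terminal carbon and bears a hydrogen. C8 bears a tert-butyl group, so its neighbour outside the triple bond is a carbon with three methyl groups.

Two new bonds form in this step. C3-C8 joins the nitrile carbon to the alkyne carbon that holds the tert-butyl group. S9-C4 joins the sulfur to the alkyne carbon that holds the hydrogen. No bond breaks outright. C3-N6 and C8-C4 stay in place and their order goes down: each is drawn triple at the reactant end and is a ring bond in the product.

The product, `CC(C)(C)[c:8]1[cH:4][s:9][n:6][c:3]1-c1cc(F)cc(F)c1`, is a five-membered ring in which a sulfur and a nitrogen are neighbours. Read round that ring, the atoms run S9, C4, C8, C3, N6, and N6 and S9 stay bonded to each other. The hydrogen stays on C4, the tert-butyl group on C8 and the difluorophenyl ring on C3, so the two substituents stand on neighbouring ring atoms.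

How far a bond has come means the share that it has made of its change in Wiberg bond order between the path's two ends; energies are electronic, at B3LYP-D3(BJ)/def2-SVP, in the gas phase, counted from the complex of the two partners. The barrier comes to 20.6 kcal/mol, the reaction energy to -66.4 kcal/mol. The saddle point in numbers: C3-C8 2.46 Å (bond order 0.22) and S9-C4 2.58 Å (bond order 0.27). The 205 steps of its class, computed alike, have a median of 18% for how far the two forming bonds have come at the saddle point, and eight of ten lie between 16% and 20%; here it is 20% on the mean: this step lies at the upper edge of that span, within a point of its end. Up to a reaction energy of -75.4 kcal/mol, their median, these steps make up the more downhill half, with saddle points at a median of 17%; the other half at 19%: in this class the bonds have come less far at the saddle points of the more downhill steps; this step is of the less downhill half. Taken class by class, 87 classes computed alike: the classes' saddle points lie at a median of 27% in the third with the most downhill median reaction energies (-107.9 kcal/mol to -31.5 kcal/mol), 39% in the middle third, 51% in the third at the uphill end (-9.5 kcal/mol to +39.7 kcal/mol); this step's class, at -75.4 kcal/mol, belongs to the first third; for related steps textbooks know this direction, the more downhill the earlier the saddle point, as the Hammond postulate. Eight of ten or more of the steps of this step's class keep within 2 points of its median; allow for as much on a next step of the class; less far the more downhill that next step is. With the geometries unchanged, a better level, ωB97M-V/def2-TZVP, gives this step a reaction energy of -76.6 kcal/mol. At ωB97M-V/def2-TZVP the median reaction energy for this step's class would be about -83 kcal/mol in place of -75.4 kcal/mol.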